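`Clc1ccccc1[C@H:7]1[CH:6]=[CH:5][CH2:1]1>>Clc1ccccc1/[CH:7]=[CH:6]/[CH:5]=[CH2:1]`

`c1ccc(C[C@H:7]2[CH:6]=[CH:5][CH2:1]2)cc1>>c1ccc(C/[CH:7]=[CH:6]/[CH:5]=[CH2:1])cc1`

The two reactions drawn here belong to one class: read from left to right, each is an electrocyclic ring opening of a cyclobutene.

The single change between the two structures is the group on C7. In the 2-chlorophenyl member, C7 is bonded directly to a benzene ring, with chlorine on the ring carbon next to the point of attachment. In the benzyl member, C7 is bonded to a methylene carbon, and that carbon carries an unsubstituted phenyl ring.

Everything else is shared. Each reactant has a four-membered carbon ring made of C7, C6, C5 and C1, with a double bond between C6 and C5. C1 is a ring methylene, and C7 carries one hydrogen plus the group. Same bond changes in both: C7-C1 breaks, and no new bond forms. C7-C6 rises to a double bond, C5-C1 rises to a double bond, and C6-C5 drops to a single bond.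

Note for later: the varied group sits directly on C7, an atom that loses a bond. In the benzyl member, the phenyl ring is one carbon removed from C7. Neither benzene ring takes part in the bond changes.

The products are open-chain dienes ending in a methylene at C1, with the group on C7 drawn trans to C5 across C7-C6.

The zero of both barriers is the reactant at its lowest located minimum; the barriers are told in electronic energy, in the gas phase; each structure is the one optimised at B3LYP-D3(BJ)/def2-SVP, whatever the level of its energy; gaps of 1.0 kcal/mol or less are left uncalled.

The barriers at B3LYP/def2-SVP are 27.7 kcal/mol for the 2-chlorophenyl member and 34.4 kcal/mol for the benzyl member; between the two lies a gap of 6.7 kcal/mol, the 2-chlorophenyl member being the lower.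

The 2-chlorophenyl member comes to a barrier of 28.0 kcal/mol at B3LYP-D3(BJ)/def2-SVP, the benzyl member to one of 33.4 kcal/mol, a gap of 5.4 kcal/mol with the 2-chlorophenyl member as the lower.

Set against B3LYP/def2-SVP, B3LYP-D3(BJ)/def2-SVP moves the 2-chlorophenyl member's barrier by +0.3 kcal/mol and the benzyl member's by -1.0 kcal/mol; with its sign, as the benzyl member's barrier less the 2-chlorophenyl member's, the gap reads +6.7 kcal/mol and then +5.4 kcal/mol: a move of 1.3 kcal/mol.

Over 177 counted pairs, made of 120 reactions of this class, 0.7 kcal/mol is the median size of a barrier's move and 0.1 kcal/mol that of a gap's; eight of ten gaps move by 0.8 kcal/mol or less; 113 of the pairs have a gap that is called at B3LYP/def2-SVP: at B3LYP-D3(BJ)/def2-SVP the order is kept in 107 of these, turned round in none and too close to call in 6; the count holds this pair too.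

Turning to a further pair of the class, carry the gap over from B3LYP/def2-SVP to B3LYP-D3(BJ)/def2-SVP unchanged and allow 0.8 kcal/mol, which covers eight cases of ten; against a gap's 0.1 kcal/mol, a barrier's own median move is 0.7 kcal/mol: twice as much or more; how true either level is lies outside these numbers.

This pair's gap moves by 1.3 kcal/mol, beyond the 0.8 kcal/mol that eight of ten keep; and the order stands: the lower barrier is the 2-chlorophenyl member's at B3LYP/def2-SVP and at B3LYP-D3(BJ)/def2-SVP.

How often such an estimate holds was counted on some computed cases of the class; for further cases it may hold less often.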